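`C[N:9]=[C:1]=[N:4]c1ccco1.C[C:5](=[O:7])[OH:10]`

Read the two partners as drawn. C1 stands between two nitrogens and carries a double bond to each of them. N9 bears a methyl group, and N4 bears a furan ring through the ring carbon next to the ring oxygen. In the acid, C5 bears a methyl group, a doubly bonded O7 and the oxygen O10, and O10 carries the acidic hydrogen H10. The reaction as drawn is `C[N:9]=[C:1]=[N:4]c1ccco1.C[C:5](=[O:7])[OH:10]>>C/[N:9]=[C:1](/[NH:4]c1ccco1)[O:7][C:5](C)=[O:10]`. As drawn, from left to right, this step is an addition of a carboxylic acid to a carbodiimide over a ring of six, giving the O-acylisourea. C1-O7 and N4-H10 form, and O10-H10 breaks. C5-O10 rises to a double bond, while O7-C5 drops to a single bond and N4-C1 drops to a single bond.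

The forecaster reasoned that C1 should be strongly electrophilic because of its two double bonds. It reasoned that the furan ring would pull density out of N4 and make that nitrogen less basic. The forecaster expected the transfer of H10 to come later along the path, with a slightly raised barrier. The bent bridge for H10 should add to the cost. The forecaster reasoned that the conjugated product should lie clearly below the complex, and that loss of the contact between H10 and N4 would offset part of the gain.

Now the height of the barrier. What follows is electronic energy at ωB97M-V/def2-TZVP on geometries from B3LYP-D3(BJ)/def2-SVP in the gas phase wherever nothing else is named, with each barrier counted from the complex of the two partners. The calculation gives the step a barrier of 20.2 kcal/mol in electronic energy above the complex of the two partners at ωB97M-V/def2-TZVP//B3LYP-D3(BJ)/def2-SVP in the gas phase. The blind forecast of 26.0 kcal/mol for the barrier in electronic energy above the complex of the two partners at ωB97M-V/def2-TZVP//B3LYP-D3(BJ)/def2-SVP in the gas phase lies 5.8 kcal/mol over the calculated value.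

Other kinds of energy can be quoted for the same saddle point. Zero-point energy is the energy of vibration that every molecule retains in its lowest vibrational state. With it the step has a barrier of 17.6 kcal/mol in electronic energy with zero-point energy above the complex of the two partners at ωB97M-V/def2-TZVP//B3LYP-D3(BJ)/def2-SVP in the gas phase. The enthalpy counterpart is a barrier of 17.0 kcal/mol in enthalpy above the complex of the two partners at ωB97M-V/def2-TZVP//B3LYP-D3(BJ)/def2-SVP in the gas phase. The harmonic treatment gives a barrier of 18.7 kcal/mol in free energy (harmonic, 1 atm) above the complex of the two partners at ωB97M-V/def2-TZVP//B3LYP-D3(BJ)/def2-SVP in the gas phase. A separate treatment of the low modes gives a barrier of 18.4 kcal/mol in free energy (low modes after Grimme, 1 atm) above the complex of the two partners at ωB97M-V/def2-TZVP//B3LYP-D3(BJ)/def2-SVP in the gas phase. A change of standard state gives a barrier of 18.7 kcal/mol in free energy (harmonic, 1 M) above the complex of the two partners at ωB97M-V/def2-TZVP//B3LYP-D3(BJ)/def2-SVP in the gas phase and a barrier of 18.4 kcal/mol in free energy (low modes after Grimme, 1 M) above the complex of the two partners at ωB97M-V/def2-TZVP//B3LYP-D3(BJ)/def2-SVP in the gas phase.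

The same geometries can also be carried to other levels. With the saddle point and the minima on both sides kept as optimised at B3LYP-D3(BJ)/def2-SVP, the barrier in electronic energy above the complex of the two partners in the gas phase comes to 18.1 kcal/mol at B3LYP-D3(BJ)/def2-SVP, 18.3 kcal/mol at B3LYP-D3(BJ)/6-31G(d), 21.1 kcal/mol at M06-2X/def2-TZVP, 19.4 kcal/mol at ωB97X-D/def2-SVP and 20.2 kcal/mol at ωB97M-V/def2-TZVP. Taken one at a time, set against B3LYP-D3(BJ)/def2-SVP, M06-2X/def2-TZVP//B3LYP-D3(BJ)/def2-SVP raises the barrier, counted from the complex of the two partners, by 3.0 kcal/mol, both in electronic energy in the gas phase. Next, set against B3LYP-D3(BJ)/def2-SVP, ωB97X-D/def2-SVP//B3LYP-D3(BJ)/def2-SVP raises the barrier, counted from the complex of the two partners, by 1.3 kcal/mol, both in electronic energy in the gas phase. The third comparison stays with one functional: set against B3LYP-D3(BJ)/def2-SVP, B3LYP-D3(BJ)/6-31G(d)//B3LYP-D3(BJ)/def2-SVP moves the barrier, counted from the complex of the two partners, by 0.2 kcal/mol, which counts as about the same, both in electronic energy in the gas phase.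

Solvent comes in through continuum models. Going from the gas phase to a conductor-like polarizable continuum model of acetonitrile at B3LYP-D3(BJ)/def2-SVP, in electronic energy, moves the barrier, counted from the complex of the two partners, by 0.2 kcal/mol, which counts as about the same, while going from the gas phase to the SMD (solvation model based on density) continuum model of acetonitrile at B3LYP-D3(BJ)/def2-SVP, in electronic energy, moves the barrier, counted from the complex of the two partners, by 0.4 kcal/mol, which counts as about the same. Then, going from the gas phase to a conductor-like polarizable continuum model of toluene at B3LYP-D3(BJ)/def2-SVP, in electronic energy, moves the barrier, counted from the complex of the two partners, by 0.1 kcal/mol, which counts as about the same, while going from the gas phase to the SMD (solvation model based on density) continuum model of toluene at B3LYP-D3(BJ)/def2-SVP, in electronic energy, moves the barrier, counted from the complex of the two partners, by 0.8 kcal/mol, which counts as about the same.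

The path ends at the O-acylisourea. The step has a reaction energy of -3.7 kcal/mol in electronic energy between the minima at the two ends of the path at ωB97M-V/def2-TZVP//B3LYP-D3(BJ)/def2-SVP in the gas phase. The geometry's own level has a reaction energy of -1.0 kcal/mol in electronic energy between the minima at the two ends of the path at B3LYP-D3(BJ)/def2-SVP in the gas phase. For the product, the blind forecast of -12.0 kcal/mol for the reaction energy in electronic energy between the minima at the two ends of the path at ωB97M-V/def2-TZVP//B3LYP-D3(BJ)/def2-SVP in the gas phase lies 8.3 kcal/mol under the calculated value.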